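Two bonds have to break in `O=[S:4]1(=O)[CH2:6][CH:5]=[CH:1][CH:2]=[C:8](c2ccccc2Cl)[CH2:7]1>>O=[S:4]=O.Clc1ccccc1[C:8](/[CH:2]=[CH:1]\[CH:5]=[CH2:6])=[CH2:7]`: C6-S4 and C7-S4. As drawn, from left to right, this step is a cheletropic loss of sulfur dioxide from a 2,7-dihydrothiepine 1,1-dioxide to a hexa-1,3,5-triene whose middle double bond is cis along the chain. The reactant is a seven-membered ring of one sulfur atom and six carbon atoms. S4 carries two oxygens through double bonds, and its two ring neighbours are the methylene carbons C6 and C7. C6 is attached to C5, which is double-bonded to C1; a single bond joins C1 to C2, which is double-bonded to C8; and a single bond joins C8 to C7. Each of C5, C1 and C2 bears one hydrogen. C8 bears a chlorophenyl group, with the chlorine on the ring position ortho to C8. The two carbons bonded to sulfur therefore have unlike neighbours: C7 is attached to the substituted carbon C8, and C6 is attached to C5, a carbon with one hydrogen. The product side holds two separate molecules. One is sulfur dioxide, in which S4 is bonded to its two oxygens alone. The other is an open chain of six carbons, in the sequence C7, C8, C2, C1, C5, C6, with C6 and C7 as its terminal methylene carbons. C6-C5 rises to a double bond, and C5-C1 drops to a single bond. C1-C2 rises to a double bond, and C2-C8 drops to a single bond. C8-C7 rises to a double bond. Each reaction energy is taken between the separate, relaxed molecules of the two sides; the two levels differ in how the energy is computed, not in the structures: the geometries are those of B3LYP-D3(BJ)/def2-SVP; the comparison is of electronic energies in the gas phase. This step's reaction energy reads 14.4 kcal/mol at B3LYP-D3(BJ)/def2-SVP and 17.7 kcal/mol at B3LYP-D3(BJ)/def2-TZVP, a shift of +3.3 kcal/mol. Within the class, over 137 counted steps, the same change of level shifts the reaction energy by +3.2 kcal/mol in the median, by +1.7 kcal/mol to +3.9 kcal/mol in eight of ten; among those counted, this step lies inside that span. With a further step of this class in hand, the class's rule gives that step's reaction energy at B3LYP-D3(BJ)/def2-TZVP as the one at B3LYP-D3(BJ)/def2-SVP plus 3.2 kcal/mol, usually to within 1.5 kcal/mol (how far that span reaches from its median); it is the shift's spread that the margin measures: how near either level comes to the true value is another matter. This step by the rule: 14.4 kcal/mol plus 3.2 kcal/mol comes to 17.6 kcal/mol; at B3LYP-D3(BJ)/def2-TZVP the calculation gives 17.7 kcal/mol; the two values lie 0.1 kcal/mol apart, inside the margin.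

How often such an estimate holds was counted on some computed cases of the class; for further cases it may hold less often.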